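`C[CH:6]=[C:8]=O.FC(F)[CH:4]=[O:5]`

A methyl group and one hydrogen sit on C6, the end carbon of methylketene, `C[CH:6]=[C:8]=O`. C6 is double-bonded to C8, and C8 is double-bonded in turn to an oxygen atom that carries no label; C8 bears no hydrogen. The partner is difluoroacetaldehyde, `FC(F)[CH:4]=[O:5]`. Its carbonyl carbon C4 bears one hydrogen and a difluoromethyl group, and its carbonyl oxygen O5 is bonded to C4 alone. The two fluorine atoms stand on the carbon next to C4, and the methyl carbon stands next to C6 in the same way. Of the four labelled atoms, C6 and C8 belong to methylketene, and C4 and O5 to the aldehyde.

The two molecules join at two points. The new bond C6-C4 forms between the two carbons that carry the substituents, and the new bond C8-O5 forms between the central carbon of methylketene and the aldehyde oxygen. C6-C8 drops to a single bond, and C4-O5 drops to a single bond.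

The product is one molecule with a four-membered ring of three carbons and one oxygen. Drawn as `C[C@@H:6]1[C:8](=O)[O:5][C@H:4]1C(F)F`, the ring runs from C6 to C8, on to O5, on to C4 and back to C6. C8 keeps its unlabelled oxygen as a carbonyl group and is bonded to O5, which makes the ring a cyclic ester. The methyl group ends up on C6, the ring carbon between C8 and C4, beside its hydrogen. The difluoromethyl group ends up on C4, the ring carbon between C6 and O5, also beside its hydrogen. Both of these ring carbons are stereocentres as drawn.

For this reaction's class there is a card, counted over 36 reactions that we computed ourselves; as drawn, each is a [2+2] cycloaddition of a ketene with a carbonyl compound to a beta-lactone, and each has a path that joins its two ends; all of them pair a monosubstituted ketene with an aliphatic aldehyde, and vary in the group on the ketene's end carbon and in the group that bears the formyl group. At ωB97M-V/def2-TZVP//B3LYP-D3(BJ)/def2-SVP in the gas phase, all energies are electronic; a barrier counts from the separated molecules. The card's barriers have a median of 17.1 kcal/mol; eight of ten lie between 11.7 kcal/mol and 22.3 kcal/mol. The card's test on itself: each member is left out in turn and given the median of the others; the mean absolute error is 3.3 kcal/mol, and 44% of the estimates lie within two kcal/mol. Left out in its turn, this reaction is given 17.0 kcal/mol. Calculated, the barrier is 20.4 kcal/mol. That lies inside the span of the card's middle eight tenths. The estimate missed by 3.4 kcal/mol, too low; that is about as large as the card's mean error of 3.3 kcal/mol. At the saddle point, C6-C4: between 2.17 Å and 2.48 Å in eight of ten of the card's reactions, 2.31 Å by the card's estimate, 2.09 Å in the calculation; C8-O5: between 1.66 Å and 1.99 Å in eight of ten of the card's reactions, 1.87 Å by the card's estimate, 2.03 Å in the calculation. Judged by how far the bond changes have come, the transition state is early.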